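In `C1CO[B:8]([CH2:7][CH:9]=[CH2:3])O1.c1coc([CH:4]=[O:5])n1>>c1coc([C@H:4]([CH2:3][CH:9]=[CH2:7])[O:5][B:8]2OCCO2)n1` the bonds to make are C3-C4 and B8-O5, and the bond to break is C7-B8.

As drawn, from left to right, this step is an allylboration of an aldehyde.

What are the two molecules? The boron compound, `C1CO[B:8]([CH2:7][CH:9]=[CH2:3])O1`, is a cyclic boronic ester: B8 stands in a five-membered ring with two oxygen atoms and an ethylene bridge, and its third bond goes to C7. C7 is the methylene end of an allyl chain. It is joined to C9, which carries one hydrogen and a double bond to the terminal methylene C3. The aldehyde, `c1coc([CH:4]=[O:5])n1`, carries its formyl group on an oxazole ring, a five-membered ring with one nitrogen and one oxygen. C4 is the formyl carbon: it bears one hydrogen, the double bond to O5, and the ring carbon that stands between the ring nitrogen and the ring oxygen.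

What changes along the allyl chain? C3, the chain end that carries no boron, is the carbon at which C3-C4 forms. C3-C9 drops to a single bond and C9-C7 rises to a double bond, so the double bond of the chain shifts by one position.

What changes at the formyl group and at boron? O5-C4 drops to a single bond, B8-O5 forms and C7-B8 breaks. B8 keeps its five-membered ring and has O5 in place of C7 as its third neighbour.

What shape do the reacting atoms take? At the saddle point B8, C7, C9, C3, C4 and O5 form a ring of six atoms, a boat.

What is new in the product, `c1coc([C@H:4]([CH2:3][CH:9]=[CH2:7])[O:5][B:8]2OCCO2)n1`? C4 is now a stereocentre that bears hydrogen, the oxazole ring, the allyl chain through C3, and O5, and O5 links C4 to the boron ring.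

The geometries come from B3LYP-D3(BJ)/def2-SVP; the barriers, electronic energies in the gas phase, count from the separated molecules. The barrier of this step: 12.8 kcal/mol at B3LYP/def2-SVP; 4.1 kcal/mol at B3LYP-D3(BJ)/def2-SVP; the move, -8.7 kcal/mol. The class's own record, 56 steps computed alike: a median move of -9.0 kcal/mol, eight of ten from -10.0 kcal/mol to -7.9 kcal/mol: this step lies inside that span. In eight of ten or more of these steps the class's median, added to the barrier at B3LYP/def2-SVP, gave the barrier at B3LYP-D3(BJ)/def2-SVP to within 1.1 kcal/mol: on a next step of the class computed alike allow for that much. Held against this step: the sum, 3.8 kcal/mol, lies 0.3 kcal/mol from the barrier at B3LYP-D3(BJ)/def2-SVP, 4.1 kcal/mol: inside the allowance.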